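What happens to this allylic azide in its one step, and what barrier comes with it?

Let us begin with the groups at the reacting atoms in the step as drawn, `c1cncc([C:2](c2cccnc2)=[CH:3][CH2:5][N:4]=[N+:9]=[N-:8])c1>>c1cncc([C:2](c2cccnc2)([N:8]=[N+:9]=[N-:4])[CH:3]=[CH2:5])c1`: C2 bears two pyridine rings, and C5 bears the azide group through N4. The step drawn here, read from left to right, is a [3,3]-sigmatropic shift of an allylic azide (Winstein rearrangement).

Now take the reactant atom by atom. C2 is an alkene carbon with no hydrogen, and each pyridine ring is joined to it through a ring carbon one atom removed from the ring nitrogen. C2 is double-bonded to C3, which carries one hydrogen. C3 is joined to C5, a methylene carbon. The azide chain runs N4, N9, N8, with the formal positive charge on N9 and the formal negative charge on N8, the free end of the chain.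

One bond forms and one breaks. N8-C2 forms, joining the free end of the azide to the carbon with the two rings. N4-C5 breaks, which leaves C5 bonded to C3 and its two hydrogens. Between the carbons, C3-C2 drops to a single bond and C5-C3 rises to a double bond. In the product, C2 carries four groups: the two pyridine rings, C3, and the azide through N8. C5 is a terminal methylene carbon, and the formal negative charge is drawn on N4, the new free end of the azide.

Barriers are heights above the reactant at its lowest located minimum; every barrier here is an electronic energy at B3LYP-D3(BJ)/def2-SVP; the geometries are those optimised in the gas phase, and a solvent model enters by single-point energies on them. For this step a barrier of 25.6 kcal/mol in the gas phase stands beside one of 24.6 kcal/mol in a conductor-like polarizable continuum model of acetonitrile; that makes a shift of -1.0 kcal/mol. Looking at all 140 counted steps of this class, the shift of the barrier has -1.7 kcal/mol as its median and -2.6 kcal/mol to -0.7 kcal/mol as the span of eight in ten; this step belongs to those counted and lies within that span. Should a further step of the class come up, the estimate of the barrier in the conductor-like model of acetonitrile is the value in the gas phase less 1.7 kcal/mol, the margin being 1.0 kcal/mol, the span's greatest distance from the median; the margin speaks of the shift alone and leaves open whether the continuum model is right; with 1.0 kcal/mol of margin on 1.7 kcal/mol, eight cases of ten share the sign of the shift, while its size runs from -2.6 kcal/mol to -0.7 kcal/mol. Taking this step as the case, 25.6 kcal/mol less 1.7 kcal/mol is 23.9 kcal/mol; computed in the conductor-like model of acetonitrile, the barrier is 24.6 kcal/mol; the two lie 0.7 kcal/mol apart, inside the margin; had nothing been taken off, 1.0 kcal/mol would lie between the two.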